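Look at the reaction with me: `C[C@@:2]1(c2ncco2)[CH:3]=[CH:8][CH2:7][S:6]1(=O)=O>>C/[C:2](c1ncco1)=[CH:3]/[CH:8]=[CH2:7].O=[S:6]=O`. The step drawn here, read from left to right, is a cheletropic loss of sulfur dioxide from a 3-sulfolene to a diene. What sits on the reacting atoms? Start at C2: it carries a methyl group and an oxazole ring, joined through the ring carbon between nitrogen and oxygen, and it is bonded to S6 and C3. Its neighbour C3 bears one hydrogen and is double-bonded to C8, which bears one hydrogen as well. C7 is a methylene group, bonded to C8 and S6. And S6? It carries two oxygens, each by a double bond. The left side is one molecule, a five-membered ring of one sulfur and four carbons, with the oxazole as a substituent. What stands on the right? Two molecules: sulfur dioxide, made of S6 and its two oxygens, and an open-chain diene in which C2, C3, C8 and C7 form an unbranched run of four carbons. Which bonds are gone? C2-S6 breaks and C7-S6 breaks. Which are new? No pair of atoms gains a bond it lacked on the left. Within the chain, C2-C3 rises to a double bond, C8-C7 rises to a double bond, and C3-C8 drops to a single bond. All energies are electronic energies in the gas phase; the geometries come from B3LYP-D3(BJ)/def2-SVP and stay the same at both levels; a reaction energy is the difference between the separate, relaxed molecules of the two sides. This step's reaction energy reads 3.2 kcal/mol at B3LYP-D3(BJ)/def2-SVP and 5.5 kcal/mol at B3LYP-D3(BJ)/def2-TZVP: a shift of +2.3 kcal/mol. In this class, with 493 steps counted, shifts run from +2.3 kcal/mol to +5.6 kcal/mol in eight cases of ten, with a median of +4.1 kcal/mol; this step, one of those counted, lies at the lower end of that span. As to a further step of the class, add 4.1 kcal/mol to the value at B3LYP-D3(BJ)/def2-SVP, and the result estimates that step's reaction energy at B3LYP-D3(BJ)/def2-TZVP, with a margin of 1.8 kcal/mol, as far as that span reaches from the median; the margin is on the shift between the two levels alone, not on how accurate either level is. Applied to this step, the rule turns 3.2 kcal/mol into 7.3 kcal/mol (plus 4.1 kcal/mol); the value computed at B3LYP-D3(BJ)/def2-TZVP is 5.5 kcal/mol; the difference, 1.8 kcal/mol, is inside the margin. For steps of this kind the more reliable ωB97M-V/def2-TZVP puts the reaction energy about 5 kcal/mol higher than B3LYP-D3(BJ)/def2-TZVP does, which would make it about +10 kcal/mol for this step.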